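Start with the groups you can read off this step, `CC(O)(O)[NH:8][C:3](=O)[CH3:1]>>CC(O)(O)[N:8]=[C:3]=O.[CH4:1]`: the reactant is an amide, whose carbonyl carbon C3 bears the methyl group C1 and the nitrogen N8. The class of this step gathers steps that start from one molecule, drawn from two public data sets and recomputed at one level, in each of which, as here, a carbon-hydrogen bond forms, a carbon-carbon bond breaks, a hydrogen-nitrogen bond breaks and a carbon-nitrogen single bond becomes a double bond. Of a structure only the changing bonds, and which of them have an atom in common, decide on membership; 9 non-hydrogen atoms is the largest member's size. What else sits on N8? The hydrogen H8, and a carbon that carries a methyl group and two hydroxyl groups. Which bonds change around H8? The N8-H8 bond breaks and the C1-H8 bond forms, handing H8 from the nitrogen to the methyl carbon. What happens at C3? The C1-C3 bond breaks, which takes the methyl group off the carbonyl carbon, and N8-C3 rises to a double bond. Where do you find a ring? At the saddle point, where C1, C3, N8 and H8 form a ring of four atoms. What do you get out of the step? Two molecules: methane, with H8 as the fourth hydrogen on C1, and an isocyanate, in which C3 bears two double bonds, one to N8 and one to its oxygen, and N8 carries no hydrogen. The two barriers told here count from the minimum at the reactant end of the path; in this class one molecule passes through the saddle point; all at B3LYP-D3(BJ)/def2-SVP, geometries and harmonic frequencies too, as an ideal gas at 298.15 K and 1 atm. From electronic to Gibbs free energy a barrier adds three changes: zero-point energy, thermal enthalpy, and entropy times minus the temperature. The electronic barrier of this step, 88.6 kcal/mol, becomes 82.3 kcal/mol in free energy: the correction amounts to -6.3 kcal/mol. One molecule keeps its translation and nearly all its rotation: the entropy term alone comes to -0.6 kcal/mol. The class is counted over 163 steps: their median correction is -5.2 kcal/mol, and four in five of them fall between -7.4 kcal/mol and -3.5 kcal/mol; the step told here lies inside that range. Taking 5.2 kcal/mol off the electronic barrier of each of these steps gave the one in free energy to within 2.2 kcal/mol in at least four cases in five: the margin to keep. Here: 88.6 kcal/mol less 5.2 kcal/mol leaves 83.4 kcal/mol, against 82.3 kcal/mol computed: 1.1 kcal/mol apart, inside the margin.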